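`[BH3-:9][O+:2]=[CH2:7]`

Take B9 in the drawing below: it carries three hydrogens, H9 among them, and its fourth bond goes to O2, which is joined by a double bond to the methylene carbon C7. Here is the step: `[BH3-:9][O+:2]=[CH2:7]>>[BH2:9][O:2][CH3:7]`. The step drawn here, read from left to right, is a hydride shift from boron to carbon in the Lewis adduct of a borane and a carbonyl compound. What is the molecule on the left? You are looking at the adduct of borane and formaldehyde, drawn with a formal negative charge on B9 and a formal positive charge on O2. And on the right? You have methoxyborane, `[BH2:9][O:2][CH3:7]`, a neutral molecule in which B9 bears two hydrogens and is bound to O2, and O2 is bound to C7, now a methyl carbon. Which bonds are new, and which are gone? One bond is new, H9-C7, and one is gone, B9-H9: H9 passes from B9 to C7. C7-O2 drops to a single bond. A reaction energy is the difference between the reactant and the product, each at its lowest located minimum; the geometries come from B3LYP-D3(BJ)/def2-SVP and stay the same at both levels; the comparison is of electronic energies in the gas phase. The reaction energy of this step is -47.8 kcal/mol at M06-2X/def2-TZVP, -45.8 kcal/mol at ωB97M-V/def2-TZVP, a shift of +2.0 kcal/mol. Among the 253 steps counted for this class, the median shift is +2.2 kcal/mol and eight of ten fall between +1.8 kcal/mol and +2.6 kcal/mol; this step is among those counted and lies inside that span. For a further step in this class, add 2.2 kcal/mol to the value at M06-2X/def2-TZVP, and the result estimates that step's reaction energy at ωB97M-V/def2-TZVP, with a margin of 0.4 kcal/mol, as far as that span reaches from the median; the margin is on the shift between the two levels alone, not on how accurate either level is. On this step: -47.8 kcal/mol plus 2.2 kcal/mol gives -45.6 kcal/mol, where ωB97M-V/def2-TZVP gives -45.8 kcal/mol, a gap of 0.2 kcal/mol, inside the margin.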